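Let us put the two structures side by side on the board, `[CH2:1]=[C:6](C)[C:7](C)(O)[C:5](N)=O` on the left and `C/[C:7](O)=[C:6](/C)[CH2:1][C:5](N)=O` on the right, and begin where the forecaster began. The forecaster pictured the step as a shift of the carboxamide carbon C5 from one end of a three-carbon allyl unit to the other. In the drawing, C5-C7 breaks and C1-C5 forms. C1-C6 drops to a single bond and C7-C6 rises to a double bond, so the hydroxyl group on C7 ends up on an alkene carbon. With labels the whole thing reads `C[C:6](=[CH2:1])[C:7](C)(O)[C:5](N)=O>>C/[C:6]([CH2:1][C:5](N)=O)=[C:7](/C)O`.

Now the argument toward the barrier. The forecaster reasoned that a carbon shift of this kind should be costly, since the migrating carbon would be fully bonded to neither terminus and the overlap across the allyl span would be poor. It reasoned that the hydroxyl group on C7 would feed electrons into the developing double bond and should ease the departure of C5. The forecaster thought that the amide carbonyl would make C5 electrophilic, so that the new bond from C1 would look like an attack of the alkene terminus on a carbonyl carbon. With both kinds of help the barrier was expected to come out below that of an unassisted hydrocarbon shift.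

Then the geometry. The forecaster judged the tertiary alcohol and the enol to be close in stability, and it reasoned that the transition state should therefore be balanced between the two ends. The two partial bonds to C5 were expected to be of like length.

We turn to the calculation, geometry first. The reacting atoms C1, C6, C7 and C5 form a ring of four atoms at the saddle point, and the optimised structure there has a C1-C5 distance of 2.04 Å at the transition state. On that forming bond, the forecast of 2.15 Å for C1-C5 was 0.11 Å too long, which counts as a hit. The breaking bond starts from a C5-C7 distance of 1.56 Å at the reactant end of the path, and the saddle point shows a C5-C7 distance of 2.03 Å at the transition state. The forecast of 2.20 Å for C5-C7 was 0.17 Å too long.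

How far have the bonds come at that point? A word on conventions before we answer: charges are IAO charges and bond orders are Wiberg bond orders in the IAO basis, at B3LYP-D3(BJ)/def2-SVP. We find that C1-C5 has covered 44% of the way to its product bond order at the transition state, while C5-C7 has covered 61% of the way to its product bond order. Across the pair, the two forming and breaking bonds have made 52% of their change in bond order on average. As to where the saddle point lies along the path, the blind forecast that the transition state would be central holds: this is a central transition state.

That leaves the height. For the energies, the level is ωB97M-V/def2-TZVP//B3LYP-D3(BJ)/def2-SVP in the gas phase and the energies are given in electronic energy, unless something else is named; a barrier is counted from the minimum at the reactant end of the path. The climb from the alcohol comes out as a barrier of 81.7 kcal/mol in electronic energy above the minimum at the reactant end of the path at ωB97M-V/def2-TZVP//B3LYP-D3(BJ)/def2-SVP in the gas phase. Concerning this height, the blind forecast of 40.0 kcal/mol for the barrier in electronic energy above the minimum at the reactant end of the path at ωB97M-V/def2-TZVP//B3LYP-D3(BJ)/def2-SVP in the gas phase was 41.7 kcal/mol too low.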